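Let us put the step on the board, with its reacting atoms labelled: `FC(F)(F)[C:5]([CH:4]=[C:6]=[O:8])=[O:1].FC(F)(F)[C:7](C(F)(F)F)=[O:10]>>FC(F)(F)[C:5]1=[CH:4][C:6](=[O:8])[O:10][C:7](C(F)(F)F)(C(F)(F)F)[O:1]1`.

The forecaster pictured O1, C5, C4 and the ketene carbon C6 as a four-atom unit, with the C7-O10 carbonyl as the two-atom partner. The step drawn here, read from left to right, is a [4+2] cycloaddition of an alpha-oxoketene with a carbonyl compound to a 1,3-dioxin-4-one. Partner A is `[O:8]=[C:6]=[CH:4][C:5](=[O:1])C(F)(F)F`, which bears O1, C4, C5, C6 and O8, and partner B is `[O:10]=[C:7](C(F)(F)F)C(F)(F)F`, which bears C7 and O10.

Let us read the drawing slowly. Two bonds form: O1-C7 and C6-O10. C5-C4 rises to a double bond, while O1-C5, C4-C6 and C7-O10 each drop to a single bond. The product is drawn with a six-membered ring. C7 carries two trifluoromethyl groups, and C5 carries one.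

Now we follow the forecaster's thinking. The forecaster reasoned that C6 should be the most electrophilic site of the four-atom unit. It thought the trifluoroacetyl group should pull further density away from that carbon. O10 was thought to be the best nucleophile of the pair despite its two trifluoromethyl neighbours (probably a mistake, as they should leave it a poorer nucleophile than the conjugated O1). So the forecaster expected C6-O10 to be a partly formed bond at the transition state. The forecaster judged that O1 should be a weak nucleophile. C7 should be very electrophilic, but O1-C7 should still be long, with only an incipient interaction across it. The forecaster expected the barrier to be eased by the easy deformation of the cumulated carbon and by the gain of a stabilised cyclic ester. The forecaster concluded that a transition state with one bond partly made and one hardly begun should be central.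

Now we turn to the calculation, and we begin with the overall shape of the path. The path has a single stage.

Next we go to the geometry of the saddle point and take O1-C7. The optimised structure has an O1-C7 distance of 1.94 Å at the transition state. The forecast of 2.45 Å for O1-C7 is 0.51 Å longer than the calculated value.

Across the ring sits the other new contact. Here the calculation places a C6-O10 distance of 2.07 Å. The forecast of 1.72 Å for C6-O10 is 0.35 Å shorter than the calculated value.

For scale, we write down the finished ring beside these, with an O1-C7 distance of 1.41 Å at the product end of the path and a C6-O10 distance of 1.40 Å.

Distances are one way to ask how far the bonding has come, and bond orders are another. By bond order is meant the Wiberg bond order in the IAO basis, by charge the IAO charge, at B3LYP-D3(BJ)/def2-SVP. The two new bonds stand at an O1-C7 bond order of 0.31 at the transition state and a C6-O10 bond order of 0.21. Around the old skeleton we find an O1-C5 bond order of 1.53, a C5-C4 bond order of 1.32 and a C4-C6 bond order of 1.36. The two carbonyl-derived bonds come in at a C7-O10 bond order of 1.61 and an O8-C6 bond order of 2.15. The two forming bonds have made 26% of their change in bond order on average. Beside that we note a synchronicity of 0.81 at the transition state. The blind forecast that the transition state would be central does not hold: the transition state is early.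

How much charge has crossed between the two molecules at this point? Partner A has given up 0.10 e of charge at the transition state, and partner B has taken up 0.10 e of charge at the transition state.

Now the energies. Unless something else is named, an energy here is an electronic energy at ωB97M-V/def2-TZVP on geometries from B3LYP-D3(BJ)/def2-SVP in the gas phase, and a barrier is counted from the complex of the two partners.

We start with the frontier orbitals. The gap from the HOMO of partner A to the LUMO of partner B at B3LYP-D3(BJ)/def2-SVP, 5.0 eV, is smaller than the gap from the HOMO of partner B to the LUMO of partner A at B3LYP-D3(BJ)/def2-SVP, 6.6 eV.

What does it cost to bring each partner to its shape at the saddle point? The electronic distortion energy of partner A at B3LYP-D3(BJ)/def2-SVP in the gas phase, 11.3 kcal/mol, is larger than that of partner B, 7.8 kcal/mol.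

And the contact between them? The calculation has an electronic interaction energy of -24.8 kcal/mol between the two distorted partners at the transition state at B3LYP-D3(BJ)/def2-SVP in the gas phase.

For the whole step, we write beside the arrow a reaction energy in electronic energy between the minima at the two ends of the path at ωB97M-V/def2-TZVP//B3LYP-D3(BJ)/def2-SVP in the gas phase that comes to -23.7 kcal/mol.

That leaves the height of the pass. On the geometries optimised at B3LYP-D3(BJ)/def2-SVP, the saddle point's and those of the minima on both sides, the barrier in electronic energy above the complex of the two partners in the gas phase comes to 4.2 kcal/mol at B3LYP-D3(BJ)/def2-SVP, 6.7 kcal/mol at M06-2X/6-31G(d), 8.2 kcal/mol at M06-2X/def2-TZVP, 2.5 kcal/mol at PBE0-D3(BJ)/def2-SVP and 7.2 kcal/mol at ωB97M-V/def2-TZVP. The blind forecast of 12.0 kcal/mol for the barrier in electronic energy above the complex of the two partners at ωB97M-V/def2-TZVP//B3LYP-D3(BJ)/def2-SVP in the gas phase lies 4.8 kcal/mol over the calculated value.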